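Let's begin at the reactant end of the path, where every bond is still the one drawn on the left of this reaction: `Clc1ccccc1[N:1]=[N+:4]=[N-:3].FC(F)C[C:2]#[CH:5]>>FC(F)C[c:2]1[n:1](-c2ccccc2Cl)[n:4][n:3][cH:5]1`.

Take the left-hand side. The azide is `[N-:3]=[N+:4]=[N:1]c1ccccc1Cl`, and you can read its chain of three nitrogens straight off the labels. N1 carries the chlorophenyl ring, N4 in the middle bears the formal plus charge, and N3 at the end of the chain bears the formal minus charge. The alkyne is `[CH:5]#[C:2]CC(F)F`. Its triple bond is C2-C5. C2 carries the chain that ends in two fluorine atoms, and C5 is the terminal carbon with its hydrogen.

Now go to the right-hand side. Two bonds form: N1-C2 and N3-C5. Follow the atoms round yourself, from N1 through N4 and N3 to C5, then to C2, and back to N1. The product holds a five-membered ring. The chlorophenyl ring stays on N1 and the fluorinated chain stays on C2, and those two atoms are now bonded to each other. C5 keeps its hydrogen.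

As drawn, from left to right, this step is a 1,3-dipolar cycloaddition of an azide to an alkyne.

N4 stands between N1 and N3 in the ring. You need two conventions for what comes next. Unless something else is named, an energy here is an electronic energy at B3LYP-D3(BJ)/def2-SVP in the gas phase and a barrier is counted from the complex of the two partners. Also, the bond orders are of Wiberg's kind, in the IAO basis and the charges are IAO charges. Along the path the bonds change in one stage.

Put your eye on N1-C2 and N3-C5, and on the distance between each pair of atoms. At 25% of the stretch of the path in which the bonds change, the electronic energy at B3LYP-D3(BJ)/def2-SVP in the gas phase is 19.4 kcal/mol above the complex of the two partners, with N1-C2 at 2.27 Å (bond order 0.20), N3-C5 at 2.17 Å (0.26).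

Where does the transition state lie? 30% of the stretch of the path in which the bonds change lies before the transition state.

How far have the two forming bonds come at that saddle point? The two forming bonds have made 23% of their change in bond order at the transition state, on average: by that measure (under 40% early, over 60% late) it is early; where it lies on the way, in per cent of the stretch, is another measure.

How high is the barrier? The calculation finds a barrier of 19.8 kcal/mol at B3LYP-D3(BJ)/def2-SVP in the gas phase, in electronic energy, above the complex of the two partners. Beside it stands a barrier of 23.4 kcal/mol at ωB97M-V/def2-TZVP//B3LYP-D3(BJ)/def2-SVP in the gas phase, in electronic energy, above the complex of the two partners.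

Now look once again at N1-C2 and N3-C5. At 97% of the stretch of the path in which the bonds change, the electronic energy at B3LYP-D3(BJ)/def2-SVP in the gas phase is 44.6 kcal/mol below the complex of the two partners, with N1-C2 at 1.48 Å (bond order 1.13), N3-C5 at 1.39 Å (1.27).

From the point at 97% of that stretch the energy has 20.5 kcal/mol yet to fall to the minimum at the product end of the path. For the step as a whole you get a -65.1 kcal/mol reaction energy at B3LYP-D3(BJ)/def2-SVP in the gas phase, in electronic energy, between the minima at the two ends of the path.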